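`FC(F)(F)[C:3]1=[C:2](C(F)(F)F)[C@:1]2(C3CC3)O[C@H:6]1[CH:5]=[CH:9]2`

A: On C1 sit a cyclopropyl group and the bridging oxygen, and its neighbour C2 bears a trifluoromethyl group. C3 bears the second trifluoromethyl group. Its neighbour C6 carries a hydrogen and the other end of the same oxygen bridge. C5 and C9 are the two carbons of the second double bond, with C5 bonded to C6 and C9 bonded to C1.

B: Write the step out for me.

A: It runs `FC(F)(F)[C:3]1=[C:2](C(F)(F)F)[C@:1]2(C3CC3)O[C@H:6]1[CH:5]=[CH:9]2>>FC(F)(F)[c:3]1[c:2](C(F)(F)F)[c:1](C2CC2)o[cH:6]1.[CH:9]#[CH:5]`. The step drawn here, read from left to right, is a retro-Diels-Alder loss of an alkyne from a 7-oxanorbornadiene to a furan.

B: Which bonds break?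

A: C1-C9 and C6-C5 break, and C5 and C9 leave as the alkyne. The oxygen stays bonded to C1 and C6 and ends up in the furan ring.

B: How hard should that be, judging from the structures?

A: The forecaster reasoned that the gain of the furan ring should drive the loss of the alkyne. It expected the cost of forming an alkyne to work against that and to hold the barrier up.

B: Would the two bonds go at once?

A: The forecaster reasoned that the cyclopropyl group could stabilise partial radical or positive character at C1. Nothing comparable should assist C6. It expected C1-C9 to stretch first and C6-C5 to follow.

B: And the shape of the path?

A: The forecaster reasoned that both bonds should have to stretch considerably before the furan ring pays anything back. It expected a central transition state. It expected a single stage through one transition state.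

B: Now the calculation. On what footing do we read it?

A: The level is B3LYP-D3(BJ)/def2-SVP in the gas phase and the energies are given in electronic energy, unless something else is named; a barrier is counted from the minimum at the reactant end of the path. By bond order is meant the Wiberg bond order in the IAO basis, by charge the IAO charge.

B: What do C1-C9 and C6-C5 look like on the way up?

A: 27% into the stretch of the path in which the bonds change, the electronic energy at B3LYP-D3(BJ)/def2-SVP in the gas phase stands at 25.3 kcal/mol above the minimum at the reactant end of the path; C1-C9 is 1.94 Å long (bond order 0.68), C6-C5 is 1.84 Å long (0.75).

B: Where does the transition state lie?

A: The transition state lies at 52% of the stretch of the path in which the bonds change. The blind forecast that the transition state would be central holds: judged by how far the bond changes have come at the transition state, 59% on average (under 40% early, over 60% late), the transition state is central; the per cent of the stretch says where it lies on the way, which is another measure.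

B: How high is it?

A: The calculation gives a 40.2 kcal/mol barrier in electronic energy above the minimum at the reactant end of the path at ωB97M-V/def2-TZVP//B3LYP-D3(BJ)/def2-SVP in the gas phase. The path itself has a 35.4 kcal/mol barrier in electronic energy above the minimum at the reactant end of the path at B3LYP-D3(BJ)/def2-SVP in the gas phase. The blind forecast of 32.0 kcal/mol for the barrier in electronic energy above the minimum at the reactant end of the path at B3LYP-D3(BJ)/def2-SVP in the gas phase came out 3.4 kcal/mol too low.

B: Do the two bonds change together or one after the other?

A: C1-C9 reaches half of its change at 44% of the stretch of the path in which the bonds change, and C6-C5 reaches half of its change at 47% of that stretch. At the transition state, C1-C9 and C6-C5 are about equally far along. The blind forecast that C1-C9 would change before C6-C5 along the path stays open: the calculation does not settle it.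

B: How does the path run as a whole?

A: The forecast that the path would run in one stage holds: along the path the bonds change in one stage.

B: And C1-C9 and C6-C5 beyond the transition state?

A: 77% into the stretch of the path in which the bonds change, the electronic energy at B3LYP-D3(BJ)/def2-SVP in the gas phase stands at 27.9 kcal/mol above the minimum at the reactant end of the path; C1-C9 is 2.40 Å long (bond order 0.13), C6-C5 is 2.35 Å long (0.14). At 77% of that stretch the path is not yet at its end: the energy there lies 20.1 kcal/mol above the minimum at the product end of the path. The step has a reaction energy in electronic energy between the minima at the two ends of the path at B3LYP-D3(BJ)/def2-SVP in the gas phase that comes to 7.8 kcal/mol.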